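`C[S:2]CC1CCC1.CO[CH2:5][Br:4]`

Trust nothing yet and read the drawing. C5 carries Br4 and an ether oxygen, and that oxygen bears a methyl group. S2 carries a methyl group and a methylene group, and that methylene group links S2 to a four-membered ring. The reaction as drawn is `C[S:2]CC1CCC1.CO[CH2:5][Br:4]>>CO[CH2:5][S@@+:2](C)CC1CCC1.[Br-:4]`. The step drawn here, read from left to right, is a bimolecular alkylation of a sulfide by an alkyl halide to a sulfonium salt. Which bonds must change? S2-C5 forms and C5-Br4 breaks. S2 then carries three carbon groups and a positive formal charge, and Br4 leaves as bromide.

What might one make of this from the structures alone? The forecaster reasoned that the oxygen on C5 would feed electron density into the carbon as the bromine left. It argued that this push would let the leaving bond weaken while the sulfur was still closing in. The forecaster judged the height of the barrier from that push and from the good leaving group. It expected C5-Br4 to change earlier along the path than S2-C5. The transition state should then lie early, since the forecaster thought bromide departure would govern the barrier. It expected one continuous descent behind the transition state and no intermediate shelf, so that the path should run in one stage.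

Now test all of this against the calculation. What stands behind its numbers? The level is B3LYP-D3(BJ)/ma-def2-SVP (with p functions on hydrogen) in a conductor-like polarizable continuum model of acetonitrile and the energies are given in electronic energy, unless something else is named; a barrier is counted from the complex of the two partners; the geometries were optimised in that medium too. Bond orders are Wiberg bond orders in the IAO basis.

What bond order does C5-Br4 have on the climb, and how far off is S2? At 3% of the stretch of the path in which the bonds change the electronic energy at B3LYP-D3(BJ)/ma-def2-SVP (with p functions on hydrogen) in a conductor-like polarizable continuum model of acetonitrile is 1.5 kcal/mol above the complex of the two partners, with S2-C5 at 3.25 Å (bond order 0.03), C5-Br4 at 2.18 Å (0.74). Where on the way does the top lie? The transition state comes at 45% of the stretch of the path in which the bonds change. Now its position by bond order. The blind forecast that the transition state would be early does not hold: the two forming and breaking bonds have made 46% of their change in bond order at the transition state, on average: by that measure (under 40% early, over 60% late) it is central; where it lies on the way, in per cent of the stretch, is another measure.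

How high is that top? The calculation finds a barrier in electronic energy above the complex of the two partners at ωB97M-V/def2-TZVP//B3LYP-D3(BJ)/ma-def2-SVP (with p functions on hydrogen) in a conductor-like polarizable continuum model of acetonitrile that comes to 9.5 kcal/mol. The path itself has a barrier in electronic energy above the complex of the two partners at B3LYP-D3(BJ)/ma-def2-SVP (with p functions on hydrogen) in a conductor-like polarizable continuum model of acetonitrile that comes to 5.4 kcal/mol. The blind forecast of 8.0 kcal/mol for the barrier in electronic energy above the complex of the two partners at B3LYP-D3(BJ)/ma-def2-SVP (with p functions on hydrogen) in a conductor-like polarizable continuum model of acetonitrile lies 2.6 kcal/mol over the calculated value.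

Do S2-C5 and C5-Br4 change together or one after the other? The blind forecast that C5-Br4 would change before S2-C5 along the path holds: along the path C5-Br4 changes before S2-C5. Where does each bond reach its midpoint? C5-Br4 reaches half of its change at 32% of the stretch of the path in which the bonds change, and S2-C5 reaches half of its change at 65% of that stretch. And at the saddle point itself, which bond stands further along? C5-Br4 is further along than S2-C5 at the transition state.

What do S2-C5 and C5-Br4 show past the top? At 50% of the stretch of the path in which the bonds change the electronic energy at B3LYP-D3(BJ)/ma-def2-SVP (with p functions on hydrogen) in a conductor-like polarizable continuum model of acetonitrile is 5.3 kcal/mol above the complex of the two partners, with S2-C5 at 2.66 Å (bond order 0.28), C5-Br4 at 2.80 Å (0.23). At 50% of that stretch the path is not yet at its end: the energy there lies 12.1 kcal/mol above the minimum at the product end of the path. The step has a reaction energy in electronic energy between the minima at the two ends of the path at B3LYP-D3(BJ)/ma-def2-SVP (with p functions on hydrogen) in a conductor-like polarizable continuum model of acetonitrile that comes to -6.8 kcal/mol.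

Does the path pause anywhere on its way? The blind forecast that the path would run in one stage holds: the path runs in one stage.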